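Which bonds have to be made and broken, named by their atom labels, in `O=c1o[cH:2][cH:8][cH:1][c:6]1F.c1coc([C:5]#[CH:4])c1>>O=C1O[C@H:2]2[CH:8]=[CH:1][C@:6]1(F)[CH:4]=[C:5]2c1ccco1`?

The step drawn here, read from left to right, is a Diels-Alder reaction of a 2-pyrone with an alkyne.

Two bonds form: C6-C4 and C2-C5. The drawn structures mark none as broken outright, and the remaining changes are changes of order. Within the pyrone ring, C6-C1 and C8-C2 drop to single bonds, and C1-C8 rises to a double bond. C4-C5 is a triple bond in the alkyne and a double bond in the product.

Which molecules carry these atoms? The pyrone `O=c1o[cH:2][cH:8][cH:1][c:6]1F` is a six-membered ring of five carbons and one oxygen. Starting from the ring oxygen, the path round the ring runs through C2, C8, C1 and C6 to the carbonyl carbon, which closes the ring back to that oxygen. The alkyne `c1coc([C:5]#[CH:4])c1` is a furan ring with an ethynyl group on it: C5 is the alkyne carbon bonded to the furan ring, and C4 is the terminal alkyne carbon.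

What sits at the reacting atoms? C2 bears a hydrogen and is bonded to the ring oxygen. C6 bears the fluorine and is bonded to the carbonyl carbon. C4 bears a hydrogen, and C5 bears the furan ring.

What is new in the product `O=C1O[C@H:2]2[CH:8]=[CH:1][C@:6]1(F)[CH:4]=[C:5]2c1ccco1`? The two new bonds build a bicyclic skeleton with C2 and C6 as saturated bridgeheads. Three bridges of two atoms each link them: C1-C8, C4-C5 and the lactone unit of carbonyl carbon and oxygen.

Counted from the separated molecules: electronic energies, gas phase, geometries from B3LYP-D3(BJ)/def2-SVP throughout. At B3LYP-D3(BJ)/def2-SVP this step's barrier is 15.1 kcal/mol, at ωB97M-V/def2-TZVP 19.6 kcal/mol: a move by +4.5 kcal/mol. That move has a median of +4.7 kcal/mol in its class (163 steps computed alike) and runs from +4.0 kcal/mol to +7.1 kcal/mol in eight of ten: this step lies inside that span. A next step of this class computed alike: its barrier at B3LYP-D3(BJ)/def2-SVP plus the class's median, give or take 2.4 kcal/mol, is what to expect at ωB97M-V/def2-TZVP: it held in eight of ten or more of these steps. This step's own sum, 19.8 kcal/mol, misses its barrier at ωB97M-V/def2-TZVP by 0.2 kcal/mol: within the allowance; taken as it is, the barrier at B3LYP-D3(BJ)/def2-SVP misses that at ωB97M-V/def2-TZVP by 4.5 kcal/mol; this step is itself among the 163 steps counted.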